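`COc1ccc([S@@:5](=[O:6])[C@@H:3](C)[CH3:8])cc1`

Three bonds have to be made or broken here: H8-O6 is made, and H8-C8 and C3-S5 are broken. You can find each of them in the reaction as drawn: `COc1ccc([S@@:5](=[O:6])[C@@H:3](C)[CH3:8])cc1>>COc1ccc([S:5][OH:6])cc1.C[CH:3]=[CH2:8]`. The step drawn here, read from left to right, is a sulfoxide syn elimination.

What are you looking at on the left? It is a single molecule, a sulfoxide with two different carbon groups on its sulfur. S5 bears the oxygen O6, a benzene ring and C3, and it is drawn as a stereocentre with a defined configuration. The benzene ring carries a methoxy group para to S5, and none of the ring's bonds changes.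

Now look at C3. It is the central carbon of an isopropyl group, and it bears one hydrogen, an unlabelled methyl group and C8. And C8? It is the other methyl carbon of that isopropyl group, with three hydrogens, and H8 is one of those three. The hydrogen that O6 has to pick up therefore stands on the carbon next to C3, and C3 is the carbon joined to sulfur.

What stands on the right? There are two molecules. One is `COc1ccc([S:5][OH:6])cc1`, a sulfenic acid: the new H8-O6 bond gives it a hydroxyl group on S5, S5-O6 drops to a single bond, and S5 now bears that oxygen and the ring. The other is `[CH2:8]=[CH:3]C`, propene: C8-C3 rises to a double bond, C3 keeps its hydrogen and its methyl group, and C8 is a methylene end.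

Counted from the reactant at its lowest located minimum: electronic energies, gas phase, geometries from B3LYP-D3(BJ)/def2-SVP throughout. This step's barrier is 22.0 kcal/mol at B3LYP/def2-SVP and 22.9 kcal/mol at B3LYP-D3(BJ)/def2-SVP: it moves by +0.9 kcal/mol. For that change the class's median is +0.7 kcal/mol over 60 steps computed alike; eight of ten lie between -0.4 kcal/mol and +1.4 kcal/mol; this step lies inside that span. Add the class's median to a barrier at B3LYP/def2-SVP: in eight of ten or more of these steps the sum lay within 1.1 kcal/mol of the barrier at B3LYP-D3(BJ)/def2-SVP; on a next step of the class allow for as much. For this step too the sum came within the allowance: 22.7 kcal/mol, 0.2 kcal/mol from its barrier at B3LYP-D3(BJ)/def2-SVP; taken as it is, the barrier at B3LYP/def2-SVP misses that at B3LYP-D3(BJ)/def2-SVP by 0.9 kcal/mol; this step is one of the 60 steps counted. On the same geometries the more reliable ωB97M-V/def2-TZVP gives this step a barrier of 35.3 kcal/mol.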